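`N#CC[N:6]=[N+:1]=[N-:4].CC(C)(C)O[C:5](C)=[CH2:2]`

Two bonds have to be made in this reaction, N6-C5 and N4-C2, and none has to be broken outright: `N#CC[N:6]=[N+:1]=[N-:4].CC(C)(C)O[C:5](C)=[CH2:2]>>CC(C)(C)O[C@@:5]1(C)[N:6](CC#N)[N:1]=[N:4][CH2:2]1`. Read the labels with me. One molecule is an azide: N6 carries the cyanomethyl group, N1 is the middle nitrogen with the formal plus charge, and N4 is the terminal nitrogen with the formal minus charge. The other molecule is an alkene: C5 carries a methyl group and the oxygen of the tert-butoxy group, and C2 is a methylene end. In the product, N6 is bonded to C5 and N4 is bonded to C2. The drawn product holds a ring of five atoms: C5, N6, N1, N4 and C2. N6-N1 drops to a single bond, and C5-C2 drops to a single bond. N1 and N4 are joined by a double bond in the product, and C5 is a stereocentre there, with four different groups on it.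

The step drawn here, read from left to right, is a 1,3-dipolar cycloaddition of an azide to an alkene.

What you want to follow now is how these changes run along the reaction path, from the reactant end to the product end. Before you walk it, you need the conventions. The setting, unless another is named: electronic energy, B3LYP-D3(BJ)/def2-SVP, the gas phase, with a barrier measured from the complex of the two partners. The charges are IAO charges and the bond orders are of Wiberg's kind, in the IAO basis.

So where does the transition state lie? The transition state is reached at 34% of the stretch of the path in which the bonds change. Keep your eye on N6-C5 and N4-C2 at that spot. In the calculation, 34% of the way along the stretch of the path in which the bonds change, the electronic energy at B3LYP-D3(BJ)/def2-SVP in the gas phase lies 15.6 kcal/mol above the complex of the two partners; N6-C5 measures 2.40 Å (bond order 0.18), N4-C2 measures 2.02 Å (0.45). The computed climb comes out as a barrier of 15.6 kcal/mol at B3LYP-D3(BJ)/def2-SVP in the gas phase, in electronic energy, above the complex of the two partners. Beside it stands a barrier of 21.5 kcal/mol at ωB97M-V/def2-TZVP//B3LYP-D3(BJ)/def2-SVP in the gas phase, in electronic energy, above the complex of the two partners.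

Is this transition state early or late, going by the bonds themselves? Judged by how far the bond changes have come at the transition state, 32% on average (under 40% early, over 60% late), the transition state is early; the per cent of the stretch says where it lies on the way, which is another measure. Which of the two new bonds has come further there? At the transition state, N4-C2 is further along than N6-C5. And do the two bonds change together, or one after the other? Along the path N4-C2 changes before N6-C5. Where along the stretch does each reach its midpoint? N4-C2 is half changed at 37% of the stretch of the path in which the bonds change, and N6-C5 is half changed at 67% of that stretch. Along the path the bonds change in one stage.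

Now turn back to N6-C5 and N4-C2. On the computed path, 99% of the way along the stretch of the path in which the bonds change, the electronic energy at B3LYP-D3(BJ)/def2-SVP in the gas phase lies 13.2 kcal/mol below the complex of the two partners; N6-C5 measures 1.62 Å (bond order 0.82), N4-C2 measures 1.47 Å (1.00). From the point at 99% of that stretch the energy has 9.5 kcal/mol yet to fall to the minimum at the product end of the path. The calculation gives a reaction energy of -22.7 kcal/mol at B3LYP-D3(BJ)/def2-SVP in the gas phase, in electronic energy, between the minima at the two ends of the path.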